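Student: How does the ring close when `C=CC(=O)C=C` meets `C1=CCC1`, and where on the way does the energy peak?

Start with what the drawings show. In `C=C[C:4]([CH:8]=[CH2:6])=[O:7]` the carbonyl carbon C4 carries the oxygen O7 and two vinyl groups. One of these vinyl groups, C8 with its methylene end C6, takes part; the other stays on C4 as it is. In `C1C[CH:1]=[CH:2]1` the atoms C1 and C2 share the double bond of a four-membered ring, and each of them is also joined to a ring methylene group. The product `C=C[C:4]1=[CH:8][CH2:6][C@H:2]2CC[C@H:1]2[O:7]1` has a six-membered ring containing oxygen, fused to the four-membered ring, which remains. To get there, C6-C2 forms and O7-C1 forms. Inside the ketone, C8-C4 rises to a double bond, while C6-C8 drops to a single bond and C4-O7 drops to a single bond. In the four-membered ring, C2-C1 drops to a single bond. At the transition state the reacting atoms form a ring of six atoms, and the arrangement is endo.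

What would one expect from the structures alone? The forecaster reasoned that the enone unit is electron-poor and that the ring alkene is roughly neutral, so the pairing should be mismatched. It reasoned that the four-membered ring stays intact, so it expected the barrier to be above that of an activated pair. On the sequence, the forecaster thought that C6 is the site of the enone that most readily accepts a nucleophile, and it expected C6-C2 to change before O7-C1. The forecaster pictured both new bonds closing in one event with no intermediate, so the path should run in one stage. The forecaster judged that the transition state would be central.

Now walk along the path. Two conventions come in here: barriers are counted from the complex of the two partners; unless something else is named they are given in electronic energy, in the gas phase, at B3LYP-D3(BJ)/def2-SVP; and by bond order is meant the Wiberg bond order in the IAO basis, by charge the IAO charge.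

Look at the two gaps that have to close, between C6 and C2 and between O7 and C1, on the way up: at 23% of the stretch of the path in which the bonds change the electronic energy at B3LYP-D3(BJ)/def2-SVP in the gas phase is 12.3 kcal/mol above the complex of the two partners, with C6-C2 at 2.32 Å (bond order 0.18), O7-C1 at 2.38 Å (0.11).

Next comes the top. There the computed profile has a barrier of 16.6 kcal/mol in electronic energy above the complex of the two partners at B3LYP-D3(BJ)/def2-SVP in the gas phase, and on the same geometry the second method yields a barrier of 21.5 kcal/mol in electronic energy above the complex of the two partners at ωB97M-V/def2-TZVP//B3LYP-D3(BJ)/def2-SVP in the gas phase. On the height, the blind forecast of 22.0 kcal/mol for the barrier in electronic energy above the complex of the two partners at B3LYP-D3(BJ)/def2-SVP in the gas phase was 5.4 kcal/mol too high. As for its place on the path, the transition state lies at 43% of the stretch of the path in which the bonds change, and the blind forecast that the transition state would be central does not hold: judged by how far the bond changes have come, the transition state is early.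

Beyond the top, look at the same two contacts again: at 74% of the stretch of the path in which the bonds change the electronic energy at B3LYP-D3(BJ)/def2-SVP in the gas phase is 1.1 kcal/mol below the complex of the two partners, with C6-C2 at 1.64 Å (bond order 0.90), O7-C1 at 1.94 Å (0.64).

Do the bonds change in separate episodes? The blind forecast that the path would run in one stage holds: along the path the bonds change in one stage.

That leaves the sequence of the two new bonds. In the calculation C6-C2 reaches half of its change at 46% of the stretch of the path in which the bonds change, and O7-C1 reaches half of its change at 60% of that stretch. The blind forecast that C6-C2 would change before O7-C1 along the path has the numbers leaning in its favour: they put C6-C2 ahead, though not by enough on every measure for a firm call.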